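`C[C:6]([CH:7]=[CH2:1])=[CH2:9].O=C1N(C2CC2)C(=O)[CH:2]=[CH:5]1`

Two carbon-carbon bonds have to be made in this step: C1-C5 forms and C9-C2 forms. They join the ends of `C[C:6]([CH:7]=[CH2:1])=[CH2:9]` to the ring alkene of `O=C1N(C2CC2)C(=O)[CH:2]=[CH:5]1`. In the drawn structures C1-C7, C6-C9 and C5-C2 each drop to a single bond, while C7-C6 rises to a double bond, giving `C[C:6]1=[CH:7][CH2:1][C@H:5]2C(=O)N(C3CC3)C(=O)[C@H:2]2[CH2:9]1`. The reacting atoms form a ring of six atoms at the transition state, which is endo. One saddle point, then; but how high is it, and which number deserves the name of the barrier? How does the answer depend on the kind of energy, and on the point from which the climb is counted?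

A convention is needed at the outset: what follows is electronic energy at ωB97M-V/def2-TZVP on geometries from B3LYP-D3(BJ)/def2-SVP in the gas phase wherever nothing else is named, with each barrier counted from the separated molecules. In these terms the calculation gives a barrier of 10.5 kcal/mol in electronic energy above the separated molecules at ωB97M-V/def2-TZVP//B3LYP-D3(BJ)/def2-SVP in the gas phase.

The kind of energy is varied next, with the zero kept. With vibrations included at their lowest level, the result is a barrier of 12.1 kcal/mol in electronic energy with zero-point energy above the separated molecules at ωB97M-V/def2-TZVP//B3LYP-D3(BJ)/def2-SVP in the gas phase. The thermal terms lead to a barrier of 11.4 kcal/mol in enthalpy above the separated molecules at ωB97M-V/def2-TZVP//B3LYP-D3(BJ)/def2-SVP in the gas phase. The step to free energy is of another size, as the optimisation level itself indicates: going from electronic energy to free energy (harmonic, 1 atm) at B3LYP-D3(BJ)/def2-SVP in the gas phase raises the barrier, counted from the separated molecules, by 15.0 kcal/mol. For the same saddle point the computed value is a barrier of 25.6 kcal/mol in free energy (harmonic, 1 atm) above the separated molecules at ωB97M-V/def2-TZVP//B3LYP-D3(BJ)/def2-SVP in the gas phase.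

How are the softest vibrations to be handled? In the treatment after Grimme the entropy of each vibration is interpolated between that of a harmonic oscillator and that of a free rotor, leaning toward the rotor as the vibration softens, while zero-point energy and enthalpy remain harmonic. With it one obtains a barrier of 26.1 kcal/mol in free energy (low modes after Grimme, 1 atm) above the separated molecules at ωB97M-V/def2-TZVP//B3LYP-D3(BJ)/def2-SVP in the gas phase. The standard state is a further choice, and the harmonic count then yields a barrier of 23.7 kcal/mol in free energy (harmonic, 1 M) above the separated molecules at ωB97M-V/def2-TZVP//B3LYP-D3(BJ)/def2-SVP in the gas phase. Both choices combined correspond to a barrier of 24.3 kcal/mol in free energy (low modes after Grimme, 1 M) above the separated molecules at ωB97M-V/def2-TZVP//B3LYP-D3(BJ)/def2-SVP in the gas phase.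

There remains the starting point of the count. The two partners form a complex on the way to the saddle point, and from it the calculation finds a barrier of 14.4 kcal/mol in electronic energy above the complex of the two partners at ωB97M-V/def2-TZVP//B3LYP-D3(BJ)/def2-SVP in the gas phase. The free energy counted from that complex appears as a barrier of 17.3 kcal/mol in free energy (harmonic, 1 M) above the complex of the two partners at ωB97M-V/def2-TZVP//B3LYP-D3(BJ)/def2-SVP in the gas phase. How far apart do the two zeros lie at the level of the geometries? There, counted from the complex of the two partners the barrier in electronic energy at B3LYP-D3(BJ)/def2-SVP in the gas phase is 6.2 kcal/mol higher than counted from the separated molecules. Keep basis-set superposition in mind: with a double-zeta basis, partners that sit close use each other's basis functions, so the complex and the saddle point both come out a few kcal/mol too low relative to the separated molecules.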